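In `C[Si](C)(C)C[C:1]1([C:9](=[O:8])[N-:4][Cl:5])CCC1>>C[Si](C)(C)C[C:1]1([N:4]=[C:9]=[O:8])CCC1.[Cl-:5]`, C1-N4 has to form, and C1-C9 and N4-Cl5 have to break. The step drawn here, read from left to right, is a Hofmann rearrangement of an N-haloamide anion to an isocyanate and a halide ion. Let us look at what we have drawn on the board. The substrate carries a four-membered ring. One ring carbon, C1, also holds the trimethylsilylmethyl group, and it keeps both of these while it trades its partner C9 for N4. On the left, N4 bears the formal negative charge and the chlorine, Cl5. On the right, Cl5 has left as chloride, and C9-N4 rises to a double bond.

We have several open questions. Does the path stop anywhere between the two ends? The path runs in one stage. And what happens to the distances? We begin with a C1-C9 distance of 1.55 Å at the reactant end of the path, and next to it we write an N4-Cl5 distance of 1.82 Å. The optimised saddle point has C1-N4 at 2.21 Å and C1-C9 at 1.74 Å and N4-Cl5 at 2.37 Å at the transition state, and it carries a single imaginary frequency of 405i cm-1.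

How far has each bond come by then? For this question, by bond order is meant the Wiberg bond order in the IAO basis, by charge the IAO charge, at B3LYP-D3(BJ)/ma-def2-SVP (with p functions on hydrogen). We find that C1-N4 has made 19% of its change in bond order at the transition state, and that C1-C9 has made 36% of its change in bond order. For the remaining bond, N4-Cl5 has made 61% of its change in bond order. Reading along the path, along the path C1-N4 lags behind N4-Cl5. Where does this place the structure between the two ends? Here on average the three forming and breaking bonds stand at 39% of their change in bond order at the transition state, and the saddle point is early.

Which atom is taking up the electrons at this point? Cl5 carries -0.16 e on Cl5 at the reactant end of the path and then -0.68 e on Cl5 at the transition state. N4 carries -0.54 e on N4 at the reactant end of the path and then -0.36 e on N4 at the transition state.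

How high is the climb to this structure? We need our energy convention on the board: the setting, unless another is named: electronic energy, ωB97M-V/def2-TZVP//B3LYP-D3(BJ)/ma-def2-SVP (with p functions on hydrogen), a conductor-like polarizable continuum model of water, with a barrier measured from the reactant at its lowest located minimum; the geometries were optimised in that medium too. The calculation gives a 20.8 kcal/mol barrier at ωB97M-V/def2-TZVP//B3LYP-D3(BJ)/ma-def2-SVP (with p functions on hydrogen) in a conductor-like polarizable continuum model of water, in electronic energy, above the reactant at its lowest located minimum. And where does the step end? The computed step closes with a -38.7 kcal/mol reaction energy at ωB97M-V/def2-TZVP//B3LYP-D3(BJ)/ma-def2-SVP (with p functions on hydrogen) in a conductor-like polarizable continuum model of water, in electronic energy, between the separate, relaxed molecules of the two sides.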